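`C=C/[CH:3]=[N+:8](/C)[O-:6].CCOC(=O)C[C:4]#[CH:7]`

The ring in which the bonds change at the saddle point has five atoms, C3, N8, O6, C4 and C7, and the reaction as drawn is `C=C/[CH:3]=[N+:8](/C)[O-:6].CCOC(=O)C[C:4]#[CH:7]>>C=C[C@H:3]1[N:8](C)[O:6][C:4](CC(=O)OCC)=[CH:7]1`. The step drawn here, read from left to right, is a 1,3-dipolar cycloaddition of a nitrone to an alkyne. On the left, C3 carries the vinyl group and a hydrogen and is doubly bonded to N8; N8 bears a methyl group and O6, with a formal positive charge on N8 and a formal negative charge on O6. In the other reactant, C7 is the terminal carbon of the triple bond, and C4 carries the methylene group that leads to the ethyl ester. Two bonds form, C3-C7 and O6-C4. C3-N8 drops to a single bond, and C7-C4 drops to a double bond.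

The saddle point and the minima on both sides were optimised at B3LYP-D3(BJ)/def2-SVP; the other two levels, B3LYP/def2-SVP and ωB97X-D/def2-TZVP, are single points on those geometries. What does each of these two levels do to the barrier of this one saddle point, and how high is the barrier at each? Here the level is B3LYP-D3(BJ)/def2-SVP in the gas phase, energies are told in electronic energy and a barrier is measured from the separated molecules, save where something else is named. The single point that shares its basis set with the optimisation level comes first. Set against B3LYP-D3(BJ)/def2-SVP, B3LYP/def2-SVP//B3LYP-D3(BJ)/def2-SVP raises the barrier, counted from the separated molecules, by 8.1 kcal/mol; both barriers are in electronic energy in the gas phase. The second single point differs in both functional and basis set. Set against B3LYP-D3(BJ)/def2-SVP, ωB97X-D/def2-TZVP//B3LYP-D3(BJ)/def2-SVP raises the barrier, counted from the separated molecules, by 7.7 kcal/mol; both barriers are in electronic energy in the gas phase. As for the barriers themselves, on the geometries optimised at B3LYP-D3(BJ)/def2-SVP, the saddle point's and those of the minima on both sides, the barrier in electronic energy above the separated molecules in the gas phase comes to 7.3 kcal/mol at B3LYP-D3(BJ)/def2-SVP, 15.4 kcal/mol at B3LYP/def2-SVP and 15.0 kcal/mol at ωB97X-D/def2-TZVP.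

The energy between the two sides of the reaction is still open. The calculation assigns the step a -45.0 kcal/mol reaction energy at B3LYP-D3(BJ)/def2-SVP in the gas phase, in electronic energy, between the separate, relaxed molecules of the two sides. Beside it stands a -38.2 kcal/mol reaction energy at B3LYP/def2-SVP//B3LYP-D3(BJ)/def2-SVP in the gas phase, in electronic energy, between the separate, relaxed molecules of the two sides. The last entry is a -45.3 kcal/mol reaction energy at ωB97X-D/def2-TZVP//B3LYP-D3(BJ)/def2-SVP in the gas phase, in electronic energy, between the separate, relaxed molecules of the two sides.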